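The forecaster's first thought on seeing `CSc1cnc2ccccc2c1SCC#CCSc1c([S@@:7]([CH2:9][CH:6]=[CH2:2])=[O:1])cnc2ccccc12>>c1cccc2ncc(c(c12)SCC#CCSc1c2ccccc2ncc1SC)[S:7][O:1][CH2:2][CH:6]=[CH2:9]` was that the polarised sulfur-oxygen bond should make O1 a good internal nucleophile toward C2. Read left to right, the step is a [2,3]-sigmatropic shift of an allyl sulfoxide. As drawn, C2-O1 forms and C9-S7 breaks; C2-C6 turns into a single bond, C6-C9 turns into a double bond and S7-O1 becomes single.

How high should the barrier be? The forecaster reasoned that the sulfur-allyl bond was weak. It concluded that this would make the shift easy. The quinoline ring was thought to be mildly electron-poor at this position, so it should stabilise the developing sulfenate sulfur and slightly lower the barrier. The forecaster judged the alkyne-linked tail too remote to matter much. From these points the forecaster inferred a single figure for the barrier.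

How far should the two bonds have changed at the saddle point? The forecaster reasoned that the sulfoxide linkage would give way to a weaker sulfur-oxygen single bond, so the step should be uphill. An uphill step should have a transition state somewhat like the product. C9-S7 should be well stretched there, and C2-O1 should be long but clearly engaged.

What does the calculation say of the energies? For this step, barriers start from the starting minimum, in gas-phase electronic energy. The source of the coordinates and energies is OrbMol v2, which is a neural network potential. The balance of the step is a reaction energy of -0.1 kcal/mol from one end of the path to the other.

How high is the climb? The computation finds a barrier that comes to 25.1 kcal/mol, and the blind guess of 21.0 kcal/mol for the barrier proved 4.1 kcal/mol too low. The barrier rests on one initial conformer.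

What of the bonds at the transition state? Wiberg bond orders come from GFN2-xTB. The calculation puts a bond order of 0.35 for C2-O1 in the transition state beside a bond order of 0.35 for C9-S7. Around these two stand a bond order of 1.58 for S7-O1, a bond order of 1.51 for C6-C9 and a bond order of 1.43 for C2-C6.

What are the lengths of the two bonds? Computed lengths open with C9-S7 at 1.84 Å at the path's start. Next comes a C9-S7 distance of 2.42 Å in the transition structure, and the guess of 2.40 Å for C9-S7 came out 0.02 Å too short.

On the oxygen side, the optimised structures show C2-O1 at 1.45 Å at the path's product end. Beside it stands a C2-O1 distance of 2.00 Å at the saddle point, and the guess of 2.10 Å for C2-O1 came out 0.10 Å too long. The potential stands in for ωB97M-V/def2-TZVPD. A correction fitted to DFT on related steps lowered the energy of the saddle point by three tenths of a kcal/mol. The gas-phase reaction energy does not settle the direction: in solution an allylic sulfoxide is usually more stable than its sulfenate, though less so with an electron-poor ring on sulfur.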